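`CC(=O)c1c[c:1]([O:3][CH2:10][CH:7]=[CH2:6])[cH:8][cH:9][cH:2]1`

The bond to make is C8-C6 and the bond to break is O3-C10, and the reaction as drawn is `CC(=O)c1c[c:1]([O:3][CH2:10][CH:7]=[CH2:6])[cH:8][cH:9][cH:2]1>>CC(=O)C1=C[C:1](=[O:3])[C@H:8]([CH2:6][CH:7]=[CH2:10])[CH:9]=[CH:2]1`. Any synthetic chemist will recognise an aryl allyl ether going through a Claisen rearrangement, but I want to walk through the atoms one at a time.

The starting material is a benzene ring with an acetyl group on one carbon and the oxygen O3 on the ring carbon C1. O3 carries the allyl chain: it is bonded to the methylene carbon C10, C10 is bonded to C7, and C7 is double-bonded to the terminal carbon C6. C8 is the ring carbon beside C1 and it bears a hydrogen. Going on round the ring, we meet C9 and then C2, and C2 is bonded to the carbon with the acetyl group. The acetyl group stands para to C8 and meta to C1.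

Now follow the chain. The terminal carbon C6 ends up on C8, and C10, the carbon that held the oxygen, ends up as the terminal alkene carbon of the product. The allyl group is therefore attached by its other end. At the saddle point, C8, C1, O3, C10, C7 and C6 form a six-membered ring in the shape of a boat, and C8-C9 and C9-C2 lie outside that ring.

The remaining bonds have to rearrange as well. C1-O3 rises to a double bond, which gives the ketone. C10-C7 rises to a double bond and C7-C6 drops to a single bond. In the ring, C8-C1 and C8-C9 drop to single bonds and C9-C2 rises to a double bond. The benzene ring is gone, and the product is a cyclohexadienone. Its carbon C8 holds the hydrogen and the allyl chain, and the acetyl group stays where it was.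

What does it cost to reach the saddle point between these two structures?

No structure was relaxed in a solvent: each number there rests on single points at the gas-phase geometries and is set against the gas phase; energies are electronic, at B3LYP-D3(BJ)/def2-SVP, the barrier counted from the minimum at the reactant end of the path; 0.5 kcal/mol or less counts as about the same. The calculation gives this step a barrier of 37.8 kcal/mol in the gas phase. The conductor-like model lowers the barrier by 1.9 kcal/mol in acetonitrile and lowers it by 1.0 kcal/mol in toluene. SMD lowers the barrier by 1.4 kcal/mol in acetonitrile and lowers it by 0.7 kcal/mol in toluene. Which of the two continuum models is used, the conductor-like one or SMD, moves the barrier by no more than 0.5 kcal/mol for either solvent. The charges are IAO charges. The labelled atoms are the ring carbons C1, C2, C8 and C9, the oxygen O3 and the allyl carbons C6, C7 and C10; at them C8-C6 forms, O3-C10 breaks, and C1-O3, C10-C7, C8-C1, C7-C6, C8-C9 and C9-C2 change their bond order. The labelled atoms bear 0.23 e more charge, whatever its sign, at the transition state than at the reactant end of the path. In every 100 steps computed alike whose labelled atoms bear over 0.10 e more charge, signs aside, at the transition state, acetonitrile in the conductor-like model lowers the barrier in 64, raises it in 16 and leaves it about the same in 20: this step belongs to the 64 with the lower barrier; in SMD acetonitrile lowers this step's barrier.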